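`CC(=O)[CH:4]=[N+:3]=[N-:5].C[C:7](CO)=[CH2:1]`

The ring of atoms in which the bonds change has five members at the saddle point, C4, N3, N5, C7 and C1, and it belongs to the reaction `CC(=O)[CH:4]=[N+:3]=[N-:5].C[C:7](CO)=[CH2:1]>>CC(=O)[C@H:4]1[N:3]=[N:5][C@:7](C)(CO)[CH2:1]1`. As drawn, from left to right, this step is a 1,3-dipolar cycloaddition of a diazo compound to an alkene.

The diazo compound `CC(=O)[CH:4]=[N+:3]=[N-:5]` supplies three of these atoms as a chain. C4 stands at one end of that chain and carries one hydrogen and an acetyl group, whose carbonyl carbon is bonded directly to C4. A double bond joins C4 to N3, and another joins N3 to N5. The formal charges are drawn as plus on the central N3 and minus on the terminal N5. The alkene `[CH2:1]=[C:7](C)CO` supplies the other two atoms. C1 is a terminal methylene carbon with two hydrogens, joined by the double bond to C7. C7 carries no hydrogen: its two further substituents are a methyl group and a hydroxymethyl group, and the hydroxyl oxygen of that group stands outside the reacting atoms.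

Each end of the three-atom chain meets one carbon of the alkene. At the carbon end, the new bond C4-C1 forms and links C4 to the methylene carbon. At the nitrogen end, the new bond N5-C7 forms and links the terminal nitrogen to the substituted alkene carbon. No bond breaks as drawn. C4-N3 drops to a single bond, and C1-C7 drops to a single bond. N3-N5 is drawn as a double bond on both sides of the arrow.

The product `CC(=O)[C@@H:4]1[CH2:1][C@@:7](C)(CO)[N:5]=[N:3]1` is an uncharged five-membered ring with its two nitrogens adjacent, and it has two drawn stereocentres: C4, bearing the acetyl group and a hydrogen, and C7, bearing the methyl and hydroxymethyl groups.

Counted from the separated molecules; in this class two molecules meet at the saddle point; all at B3LYP-D3(BJ)/def2-SVP, geometries and harmonic frequencies too, as ideal gases at 298.15 K and 1 atm each. The Gibbs free energy of activation is the electronic barrier plus the changes in zero-point energy and thermal enthalpy, plus the entropy term, which is minus the temperature times the change in entropy. The barrier goes from 15.5 kcal/mol in electronic energy to 29.7 kcal/mol in free energy: by +14.2 kcal/mol. By itself the entropy term is +13.4 kcal/mol: two molecules that moved freely are one unit at the saddle point, and that motion is now vibration. In the 641 reactions counted for this class the median correction is +14.4 kcal/mol, four in five from +13.4 kcal/mol to +15.5 kcal/mol; here it lies inside that range. What to try on a further reaction of the class: add 14.4 kcal/mol, allow a margin of 1.1 kcal/mol; at least four cases in five stayed inside that. Here: 15.5 kcal/mol plus 14.4 kcal/mol makes 29.9 kcal/mol, against 29.7 kcal/mol computed: 0.2 kcal/mol apart, inside the margin.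

How often such an estimate holds was counted on some computed cases of the class; for further cases it may hold less often.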